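Two bonds have to be made in `FC(F)(F)[C:8]#[N+:4][O-:9].C[C:2](F)=[CH2:5]>>C[C@@:2]1(F)[O:9][N:4]=[C:8](C(F)(F)F)[CH2:5]1`: C8-C5 and O9-C2. No bond is lost outright. Take the left-hand molecule, `[O-:9][N+:4]#[C:8]C(F)(F)F`, a nitrile oxide: a chain of C8, N4 and O9, with a trifluoromethyl group on C8. As drawn, C8-N4 is a triple bond, N4 carries a formal positive charge and O9 a formal negative charge. The other molecule, `[CH2:5]=[C:2](C)F`, is a small alkene: C2 carries a methyl group and a fluorine, and C5 is the methylene end. C5-C2 is its double bond, and it drops to a single bond.

Now read across to the product, `C[C@:2]1(F)[CH2:5][C:8](C(F)(F)F)=[N:4][O:9]1`. The carbon end of the nitrile oxide, C8, is joined to the methylene end, C5, and the oxygen end, O9, is joined to the substituted carbon, C2, so a ring closes. Walking round it gives C2, O9, N4, C8, C5 and back to C2: a ring of five atoms. C8-N4 is now drawn as a double bond, O9-N4 is drawn single on both sides, and the formal charges on N4 and O9 are gone. The trifluoromethyl group stays on C8, the methyl group and the fluorine stay on C2, and no bond to any of them changes. C2 ends up with four different things on it, the methyl group, the fluorine, O9 and C5, so it is a stereocentre, and the product is drawn as one of its two mirror forms. Both new bonds belong to the same step, and at its saddle point the reacting atoms form a ring of five atoms.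

Each number in a solvent rests on single points at the gas-phase geometries, in electronic energy at B3LYP-D3(BJ)/def2-SVP, and is set against the gas phase; the barrier is counted from the complex of the two partners; up to 0.5 kcal/mol counts as about the same. The calculation gives this step a barrier of 13.6 kcal/mol in the gas phase. Acetonitrile lowers the barrier by 0.9 kcal/mol in the conductor-like model and lowers it by 1.0 kcal/mol in SMD. Toluene lowers the barrier by 0.4 kcal/mol in the conductor-like model and lowers it by 0.1 kcal/mol in SMD: both count as about the same as in the gas phase. In the conductor-like model the barrier comes out about the same in acetonitrile and in toluene: 0.5 kcal/mol apart. Charges are IAO charges. The labelled atoms are C8, N4 and O9 of the nitrile oxide and C2 and C5 of the alkene, and at them C8-C5 and O9-C2 form, C5-C2 drops to a single bond and C8-N4 goes from a triple to a double bond as drawn. At the transition state the labelled atoms bear 0.12 e less charge, signs aside, than at the reactant end of the path. In every 100 steps computed alike whose labelled atoms bear over 0.10 e less charge, signs aside, at the transition state, acetonitrile in the conductor-like model lowers the barrier in 31, raises it in 34 and leaves it about the same in 35: this step belongs to the 31 with the lower barrier; in SMD acetonitrile lowers this step's barrier.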